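We write `c1cc([C:3](/[CH:2]=[CH:4]/COC[CH:9]=[CH2:1])=[CH2:7])ccn1>>c1cc([C:3]2=[CH:2][C@@H:4]3COC[C@H:9]3[CH2:1][CH2:7]2)ccn1` on the board and begin with the bonds. C4-C9 forms and C7-C1 forms. C4-C2, C3-C7 and C9-C1 each drop to a single bond, and C2-C3 rises to a double bond. Reading the drawing, the product carries a six-membered carbocycle fused to a five-membered ring that holds the oxygen, and the pyridine ring stays on as a substituent. As drawn, from left to right, this step is an intramolecular Diels-Alder reaction. The saddle point in the calculation has a trans ring fusion.

Now we ask the plain questions. How high is this barrier? Which number do we mean when we say it: which kind of energy, and counted from which minimum? We need a convention before anything else goes on the board. Here, barriers are counted from the reactant at its lowest located minimum; unless something else is named they are given in electronic energy, in the gas phase, at ωB97M-V/def2-TZVP//B3LYP-D3(BJ)/def2-SVP.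

The climb to the saddle point comes out as a 25.4 kcal/mol barrier in electronic energy above the reactant at its lowest located minimum at ωB97M-V/def2-TZVP//B3LYP-D3(BJ)/def2-SVP in the gas phase. That is our reference, and we now walk from one kind of energy to the next. With zero-point energy included, we have a 26.0 kcal/mol barrier in electronic energy with zero-point energy above the reactant at its lowest located minimum at ωB97M-V/def2-TZVP//B3LYP-D3(BJ)/def2-SVP in the gas phase. Going from electronic energy to electronic energy with zero-point energy at B3LYP-D3(BJ)/def2-SVP in the gas phase moves the barrier, counted from the reactant at its lowest located minimum, by 0.7 kcal/mol, which counts as about the same. Enthalpy brings us to a 24.8 kcal/mol barrier in enthalpy above the reactant at its lowest located minimum at ωB97M-V/def2-TZVP//B3LYP-D3(BJ)/def2-SVP in the gas phase. Going from electronic energy to enthalpy at B3LYP-D3(BJ)/def2-SVP in the gas phase moves the barrier, counted from the reactant at its lowest located minimum, by 0.5 kcal/mol, which counts as about the same.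

The free energy of activation is the free-energy difference between the transition state and the starting minimum of the reactant, the quantity on which a rate constant depends. Here the calculation arrives at a 28.6 kcal/mol barrier in free energy (harmonic, 1 atm) above the reactant at its lowest located minimum at ωB97M-V/def2-TZVP//B3LYP-D3(BJ)/def2-SVP in the gas phase. Going from electronic energy to free energy (harmonic, 1 atm) at B3LYP-D3(BJ)/def2-SVP in the gas phase raises the barrier, counted from the reactant at its lowest located minimum, by 3.3 kcal/mol. Turning to the low modes, we write a 27.8 kcal/mol barrier in free energy (low modes after Grimme, 1 atm) above the reactant at its lowest located minimum at ωB97M-V/def2-TZVP//B3LYP-D3(BJ)/def2-SVP in the gas phase. Going from electronic energy to free energy (low modes after Grimme, 1 atm) at B3LYP-D3(BJ)/def2-SVP in the gas phase raises the barrier, counted from the reactant at its lowest located minimum, by 2.4 kcal/mol. At the other standard state we write a 28.6 kcal/mol barrier in free energy (harmonic, 1 M) above the reactant at its lowest located minimum at ωB97M-V/def2-TZVP//B3LYP-D3(BJ)/def2-SVP in the gas phase and a 27.8 kcal/mol barrier in free energy (low modes after Grimme, 1 M) above the reactant at its lowest located minimum at ωB97M-V/def2-TZVP//B3LYP-D3(BJ)/def2-SVP in the gas phase.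

One question remains on the board: where does the count start? We have one molecule here, and the minimum at the reactant end of the path is a starting point of its own. The same saddle point carries a 23.4 kcal/mol barrier in electronic energy above the minimum at the reactant end of the path at ωB97M-V/def2-TZVP//B3LYP-D3(BJ)/def2-SVP in the gas phase.

Where does the path lead? The path closes with a reaction energy in electronic energy between the minima at the two ends of the path at B3LYP-D3(BJ)/def2-SVP in the gas phase that comes to -37.2 kcal/mol. The step delivers a reaction energy in electronic energy between the minima at the two ends of the path at ωB97M-V/def2-TZVP//B3LYP-D3(BJ)/def2-SVP in the gas phase that comes to -39.6 kcal/mol.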